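At the reactant end of the path stand two molecules, the diazo compound `C[C:6](C#N)=[N+:2]=[N-:8]` and the thiocarbonyl compound `C[C:3](C1CC1)=[S:5]`. In the diazo compound, C6 carries a methyl group and a cyano group, and the chain of C6, N2 and N8 is drawn with two double bonds, a formal plus charge on N2 and a formal minus charge on N8. In the thiocarbonyl compound, C3 carries a methyl group and a cyclopropyl group and is doubly bonded to S5. The whole step is drawn as `C[C:6](C#N)=[N+:2]=[N-:8].C[C:3](C1CC1)=[S:5]>>C[C@:6]1(C#N)[N:2]=[N:8][C@@:3](C)(C2CC2)[S:5]1`. The step drawn here, read from left to right, is a 1,3-dipolar cycloaddition of a diazo compound to a thiocarbonyl group.

The drawing shows which bonds must change. C6 and S5 stand in different molecules, and so do N8 and C3. Two bonds form: C6-S5 joins the substituted carbon of the diazo compound to sulfur, and N8-C3 joins its terminal nitrogen to the thiocarbonyl carbon. C6-N2 drops to a single bond, and S5-C3 drops to a single bond. The drawn product is a five-membered ring: the diazo compound brings three of its atoms, C6, N2 and N8, and the thiocarbonyl compound brings two, C3 and S5. In that ring, N2 and N8 are joined by a double bond. C6 keeps its methyl and cyano groups, and C3 keeps its methyl and cyclopropyl groups.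

The drawing ends there, and the calculation takes over. For the numbers from here on, energies are given in electronic energy at B3LYP-D3(BJ)/def2-SVP in the gas phase and a barrier is counted from the complex of the two partners, unless something else is named. For the bonds, the charges are IAO charges and the bond orders are of Wiberg's kind, in the IAO basis. Where on the path does the transition state lie? 43% of the stretch of the path in which the bonds change lies before the transition state. Turn to C6-S5 and N8-C3: the point at 43% of the stretch of the path in which the bonds change has an electronic energy at B3LYP-D3(BJ)/def2-SVP in the gas phase of 12.7 kcal/mol above the complex of the two partners, with 2.47 Å for C6-S5 (bond order 0.32), 2.14 Å for N8-C3 (0.34).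

How high is the climb to the transition state? The calculation gives a barrier of 12.7 kcal/mol in electronic energy above the complex of the two partners at B3LYP-D3(BJ)/def2-SVP in the gas phase. Beside it stands a barrier of 14.5 kcal/mol in electronic energy above the complex of the two partners at ωB97M-V/def2-TZVP//B3LYP-D3(BJ)/def2-SVP in the gas phase.

How far have the bond changes come at this transition state? Judged by how far the bond changes have come at the transition state, 34% on average (under 40% early, over 60% late), the transition state is early; the per cent of the stretch says where it lies on the way, which is another measure.

Do C6-S5 and N8-C3 change together, or one after the other? Along the path N8-C3 and C6-S5 change together. The path runs in one stage.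

And at the transition state itself, which of N8-C3 and C6-S5 has come further? At the transition state, N8-C3 and C6-S5 are about equally far along.

Then C6-S5 and N8-C3 once more: the point at 75% of the stretch of the path in which the bonds change has an electronic energy at B3LYP-D3(BJ)/def2-SVP in the gas phase of 2.3 kcal/mol above the complex of the two partners, with 2.18 Å for C6-S5 (bond order 0.71), 1.77 Å for N8-C3 (0.73).

At 75% of that stretch the path is not yet at its end: the energy there lies 17.7 kcal/mol above the minimum at the product end of the path. The step has a -15.4 kcal/mol reaction energy in electronic energy between the minima at the two ends of the path at B3LYP-D3(BJ)/def2-SVP in the gas phase. With the geometries unchanged, a better level, ωB97M-V/def2-TZVP, gives this step a reaction energy of -24.3 kcal/mol.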